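I look at `N[C:4]1=C[CH:9]=[CH:6][C:2]1=O` and at `N[C:4]1=C[C@@H:9]1[CH:6]=[C:2]=O`, and I begin where the forecaster began. The forecaster pictured a ring contraction. A five-membered ring gives up its carbonyl carbon, and three ring carbons stay on as a three-membered ring. That much I can read off the drawing myself. C2-C4 breaks. C4-C9 forms. C2 ends outside the ring, doubly bonded to C6 on one side and to oxygen on the other. C6-C9 drops from a double bond to a single bond.

Now the forecaster's line of thought. The forecaster judged the product to be much the costlier structure of the two. The step should therefore take in energy, it reasoned, and the transition state should look like the product.

Next the barrier. The forecaster thought that the amino group on C4 would feed electrons toward C4 as the bond to C2 lengthens. It reasoned that the oxygen would take up density at the other end. This push and pull was expected to ease the climb. The forecaster still assumed that building a three-membered ring while cutting a ring bond to a carbonyl carbon would cost a great deal.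

Then the two lengths. The forecaster pictured the new cumulated unit as largely in place at the top of the path, so the breaking bond should be well stretched there. The ring closure was expected to trail the cleavage only slightly. The forming bond should then be longer than a finished single bond, yet already closing in.

That is the forecast. I move on to the calculation and take one question at a time.

What kind of saddle point is it? The optimised structure has a single imaginary frequency of 579i cm-1, and the reacting atoms form a ring of four atoms. The path has a single stage.

Where does the forming bond stand? I find C4-C9 measuring 1.85 Å at the transition state, against C4-C9 measuring 1.48 Å at the product end of the path. On this distance, the blind forecast of 1.88 Å for C4-C9 at the transition state was 0.03 Å too long, which counts as a hit.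

Now the bond that breaks. It starts with C2-C4 measuring 1.56 Å at the reactant end of the path. At the top the geometry has C2-C4 measuring 2.66 Å at the transition state. The forecast of 2.15 Å for C2-C4 was 0.51 Å too short.

How far has each bond come? I need a convention here: bond orders are Wiberg bond orders in the IAO basis and charges are IAO charges, at B3LYP-D3(BJ)/def2-SVP. The computed values are a bond order of 0.56 for C4-C9 at the transition state and a bond order of 0.07 for C2-C4. In terms of progress, C4-C9 stands at 58% of its change in bond order, and C2-C4 stands at 93% of its change in bond order. So the ring closure trails the cleavage by more than the forecaster expected. On average the two forming and breaking bonds stand at 75% of their change in bond order. As for where the saddle point lies along the path: the blind forecast that the transition state would be late holds: the transition state is late.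

Which motion carries the molecule over the top? C4-C9 makes up 86% of the stretching of the two forming and breaking bonds in the imaginary mode.

The energies are left. A word on how they are counted: unless something else is named, an energy here is an electronic energy at M06-2X/def2-TZVP on geometries from B3LYP-D3(BJ)/def2-SVP in the gas phase, and a barrier is counted from the minimum at the reactant end of the path. The two ends of the path are separated by a reaction energy of 45.8 kcal/mol in electronic energy between the minima at the two ends of the path at M06-2X/def2-TZVP//B3LYP-D3(BJ)/def2-SVP in the gas phase. The climb itself comes out as a 74.2 kcal/mol barrier in electronic energy above the minimum at the reactant end of the path at M06-2X/def2-TZVP//B3LYP-D3(BJ)/def2-SVP in the gas phase. Against that number, the blind forecast of 38.0 kcal/mol for the barrier in electronic energy above the minimum at the reactant end of the path at M06-2X/def2-TZVP//B3LYP-D3(BJ)/def2-SVP in the gas phase was 36.2 kcal/mol too low.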